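`C[C@H:6]1[CH:8]=[C:2](C2CCCC2)[CH2:5][C:3](=O)[O:1]1`

A methyl group and one hydrogen sit on C6, the ring carbon bonded to the ring oxygen O1. A cyclopentyl ring sits on C2, which is joined by the ring double bond to C8 and by a single bond to the methylene carbon C5. C8 carries one hydrogen and lies between C2 and C6. C5 carries two hydrogens and lies between C2 and the carbonyl carbon C3. C3 bears the carbonyl oxygen and is bonded to O1, which closes the ring. The reactant `C[C@H:6]1[CH:8]=[C:2](C2CCCC2)[CH2:5][C:3](=O)[O:1]1` is a six-membered cyclic ester with one ring double bond and one stereogenic centre.

Two ring bonds are lost in this reaction: C5-C3 breaks and C6-O1 breaks, and the one molecule becomes two. C3 leaves with O1 and the carbonyl oxygen as carbon dioxide, `O=[C:3]=[O:1]`, in which O1-C3 rises to a double bond. The four carbons C5, C2, C8 and C6 stay joined as an open chain. In that chain, C5-C2 rises to a double bond, C8-C6 rises to a double bond, and C2-C8 drops to a single bond. The chain is the diene `C=C(/C=C/C)C1CCCC1`.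

The cyclopentyl ring stays on C2, an inner carbon of the diene, next to the methylene end C5. The methyl group stays on C6, which now carries one hydrogen, the methyl group and a double bond to C8, and is no longer a stereogenic centre. C8 keeps its one hydrogen. As drawn, the methyl group and C2 stand trans across the double bond between C6 and C8.

A card of this reaction's class is counted over 53 reactions that we have computed ourselves, each with a path that joins its two ends; each is, as drawn, a retro-hetero-Diels-Alder loss of carbon dioxide from a 3,6-dihydro-2-pyranone to a diene; all of them are computed here along the path that forms the new stereogenic double bond in the (E) form, and start from a 3,6-dihydro-2-pyranone with groups at position 6 and on the double bond. Energies are electronic energies at ωB97M-V/def2-TZVP//B3LYP-D3(BJ)/def2-SVP in the gas phase; a barrier counts from the minimum at the reactant end of the path. On the card the middle eight tenths of the barriers run from 36.3 kcal/mol to 50.2 kcal/mol, around a median of 40.6 kcal/mol. The card's test on itself: each member is left out in turn and given the median of the others; the mean absolute error is 4.9 kcal/mol, and 21% of the estimates lie within two kcal/mol. Made without this reaction, the estimate is 40.7 kcal/mol. The calculation gives a barrier of 38.1 kcal/mol. Against the card's middle eight tenths this barrier lies inside the span. The estimate came out 2.6 kcal/mol too high, a miss smaller than the card's mean error of 4.9 kcal/mol. At the saddle point, C5-C3 measures 1.69 Å to 1.81 Å in eight of ten of the card's reactions, 1.74 Å by the card's estimate and 1.71 Å in the calculation; C6-O1 measures 2.20 Å to 2.26 Å in eight of ten of the card's reactions, 2.23 Å by the card's estimate and 2.24 Å in the calculation. Judged by how far the bond changes have come, the transition state is central.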